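Notes to self on the addition of `[O-:2][N+:8]#[C:3]Br` to `C[C:1]1=[CH:9]CCCC1=O`. The forecaster thought at once of a ring closure in a single event, in which both ends of the three-atom unit would attach across the ring double bond of the other molecule. For naming, partner A is `[O-:2][N+:8]#[C:3]Br`, which bears O2, C3 and N8, and partner B is `C[C:1]1=[CH:9]CCCC1=O`, which bears C1 and C9. As drawn, C3-C1 forms and O2-C9 forms. C1 carries the methyl group and sits next to the carbonyl carbon. C9 carries one hydrogen. The product is `C[C@@]12C(=O)CCC[C@@H]1ON=C2Br`.

How the forecast went. The forecaster reasoned that the carbonyl group would pull density away from C9, and that the methyl group on C1 would give some back. It mistakenly thought of C3 as the nucleophilic end of the three-atom unit and of O2 as the electrophilic end, the reverse of their roles in a nitrile oxide. From that pairing the forecaster expected the carbon-carbon contact to be the shorter of the two at the saddle point. The forecaster argued that C1, on its way to four carbon neighbours, would limit how close C3 could come, so that both contacts should stay long. On the barrier, the forecaster reasoned that additions of this kind would normally go easily, and that the trisubstituted double bond and the lost conjugation with the carbonyl group should add some cost. With long contacts and partners that it pictured as not much bent, the forecaster expected a transition state in the middle of the path.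

Now the computed side, geometry to begin with. At the saddle point the reacting atoms form a ring of five atoms, and the path runs in one stage. The optimised structure has C3-C1 at 2.30 Å at the transition state. On that distance, the forecast of 2.20 Å for C3-C1 is 0.10 Å shorter than the calculated value and counts as a hit. The other contact comes out as O2-C9 at 2.28 Å. The forecast of 2.42 Å for O2-C9 is 0.14 Å longer than the calculated value and counts as a hit. For reference, the finished ring shows C3-C1 at 1.52 Å at the product end of the path and O2-C9 at 1.46 Å.

Next question: how much bonding is there at that point? A convention to fix beforehand: the bond orders are of Wiberg's kind, in the IAO basis and the charges are IAO charges, at B3LYP-D3(BJ)/def2-SVP. By that measure, C3-C1 stands at 24% of its change in bond order at the transition state, and O2-C9 stands at 25% of its change in bond order. The same analysis yields a synchronicity of 0.99 at the transition state. The unit C3-N8-O2 of partner A is worth a look too: the calculation finds C3-N8 with a bond order of 2.07 at the transition state and O2-N8 with a bond order of 1.39. In partner B there is C1-C9 with a bond order of 1.53. Where the saddle point sits on the path: the blind forecast that the transition state would be central does not hold: the transition state is early.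

Then the energies. Convention for these notes: energies are given in electronic energy at ωB97M-V/def2-TZVP//B3LYP-D3(BJ)/def2-SVP in the gas phase, unless something else is named, and a barrier is counted from the complex of the two partners. Splitting the climb from the free molecules into parts, the 16.8 kcal/mol of electronic energy to distort partner A, the 4.5 kcal/mol of electronic energy to distort partner B and the electronic interaction energy of -17.4 kcal/mol between them add up to the barrier of 3.9 kcal/mol in electronic energy above the separated molecules at B3LYP-D3(BJ)/def2-SVP in the gas phase. Over the whole step there is a -47.3 kcal/mol reaction energy in electronic energy between the minima at the two ends of the path at ωB97M-V/def2-TZVP//B3LYP-D3(BJ)/def2-SVP in the gas phase. The number I need to remember is a barrier in electronic energy above the complex of the two partners at ωB97M-V/def2-TZVP//B3LYP-D3(BJ)/def2-SVP in the gas phase that comes to 14.7 kcal/mol. As for the height, the blind forecast of 15.0 kcal/mol for the barrier in electronic energy above the complex of the two partners at ωB97M-V/def2-TZVP//B3LYP-D3(BJ)/def2-SVP in the gas phase lies 0.3 kcal/mol over the calculated value and counts as a hit.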